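`CC(C)(C)[N+:1](=[CH2:7])[O-:4].CO[C:3]#[CH:5]`

Look at the ring of atoms in which the bonds change: C7, N1 and O4 from one molecule, C3 and C5 from the other, five reacting atoms closed into a ring at the saddle point. You can read the whole step off the labelled reaction `CC(C)(C)[N+:1](=[CH2:7])[O-:4].CO[C:3]#[CH:5]>>CO[C:3]1=[CH:5][O:4][N:1](C(C)(C)C)[CH2:7]1`. The three-atom partner is `CC(C)(C)[N+:1](=[CH2:7])[O-:4]`. Its N1 carries a tert-butyl group and a formal positive charge, its O4 a formal negative charge, and its C7 is a methylene end. The two-atom partner is `CO[C:3]#[CH:5]`, where C3 bears the methoxy group and C5 bears a hydrogen.

What must happen to reach `CO[C:3]1=[CH:5][O:4][N:1](C(C)(C)C)[CH2:7]1`? C7-C3 forms and O4-C5 forms. C7-N1 drops to a single bond. C3-C5, drawn triple in the alkyne, is drawn double in the product. The formal charges on N1 and O4 are gone in the drawn product.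

The saddle point and the minima on both sides were optimised at B3LYP-D3(BJ)/def2-SVP in the gas phase; the other levels you will meet are single points on those same structures. Two questions are open, then. How high is the barrier at the level of the geometries? And how much does that number differ when the energies are taken at another level?

You need a convention before any energy: what follows is electronic energy at B3LYP-D3(BJ)/def2-SVP in the gas phase wherever nothing else is named, with each barrier counted from the separated molecules.

Take the shifts before the barriers, keeping the method of the geometries and changing the basis set as your opening move. For this saddle point, in electronic energy in the gas phase, the change from B3LYP-D3(BJ)/def2-SVP to B3LYP-D3(BJ)/def2-TZVP//B3LYP-D3(BJ)/def2-SVP raises the barrier, counted from the separated molecules, by 4.4 kcal/mol. Now turn to the remaining level. Here, in electronic energy in the gas phase, the change from B3LYP-D3(BJ)/def2-SVP to ωB97X-D/6-311+G(d,p)//B3LYP-D3(BJ)/def2-SVP raises the barrier, counted from the separated molecules, by 5.3 kcal/mol.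

What are the barriers themselves, in the same order of levels? At the level of the geometries the calculation gives a barrier of 8.7 kcal/mol in electronic energy above the separated molecules at B3LYP-D3(BJ)/def2-SVP in the gas phase. Next in the order you have a barrier of 13.1 kcal/mol in electronic energy above the separated molecules at B3LYP-D3(BJ)/def2-TZVP//B3LYP-D3(BJ)/def2-SVP in the gas phase. Then comes a barrier of 14.0 kcal/mol in electronic energy above the separated molecules at ωB97X-D/6-311+G(d,p)//B3LYP-D3(BJ)/def2-SVP in the gas phase.

And what does closing the ring return? Going through the three levels once again, the computed value is a -52.7 kcal/mol reaction energy in electronic energy between the separate, relaxed molecules of the two sides at B3LYP-D3(BJ)/def2-SVP in the gas phase. With the second level you find a -45.8 kcal/mol reaction energy in electronic energy between the separate, relaxed molecules of the two sides at B3LYP-D3(BJ)/def2-TZVP//B3LYP-D3(BJ)/def2-SVP in the gas phase. The third level yields a -51.7 kcal/mol reaction energy in electronic energy between the separate, relaxed molecules of the two sides at ωB97X-D/6-311+G(d,p)//B3LYP-D3(BJ)/def2-SVP in the gas phase.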